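Reading the groups off the drawn reaction, `N[C@H:7](C/[CH:1]=[CH:4]\O)[CH:9]=O>>N[C@@H:7]1C[C@H:1]1[C@@H:4](O)[CH:9]=O`: C7 carries an amino group, a hydrogen, a methylene carbon and the aldehyde carbon C9. The methylene carbon links C7 to C1, and C1, which also bears a hydrogen, is doubly bonded to C4. C4 bears a hydroxyl group and a hydrogen. That end of the chain is an enol, drawn with the methylene carbon and the hydroxyl group cis across the double bond. C7 is the one stereocentre of the reactant, and no atom carries a formal charge on either side of the arrow. Its class: steps of two public data sets, computed anew, in which bonds between the same elements form, break and change their order in the same pattern.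

Four carbons take part in the bond changes: C7, C1, C4 and C9. In this single step C7-C1 forms, C9-C4 forms, C7-C9 breaks, and C4-C1 drops to a single bond. So two bonds form and one breaks, while the double bond of the enol is lost. The aldehyde group stays whole and changes its point of attachment: it sits on C7 in the reactant and on C4 in the product. The amino group stays on C7 and the hydroxyl group stays on C4. At the saddle point C7, C1, C4 and C9 form a ring of four atoms.

The product has a new three-membered carbon ring, made up of C7, the methylene carbon and C1. The ring keeps the amino group on C7. C1 now bears C4 as its substituent outside the ring, and C4 is a secondary alcohol carbon bearing the aldehyde group. As drawn, C7, C1 and C4 are all stereocentres.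

Both barriers are electronic energies in the gas phase, counted from the minimum at the reactant end of the path, on geometries from B3LYP-D3(BJ)/def2-SVP. From M06-2X/def2-TZVP to ωB97M-V/def2-TZVP this step's barrier goes from 70.1 kcal/mol to 71.7 kcal/mol: by +1.6 kcal/mol. In its class, 256 steps computed alike, the same change comes to +0.8 kcal/mol in the median and to between -0.4 kcal/mol and +2.1 kcal/mol in eight of ten: this step lies inside that span. In eight of ten or more of these steps the class's median, added to the barrier at M06-2X/def2-TZVP, gave the barrier at ωB97M-V/def2-TZVP to within 1.3 kcal/mol: on a next step of the class computed alike allow for that much. For this step too the sum came within the allowance: 70.9 kcal/mol, 0.8 kcal/mol from its barrier at ωB97M-V/def2-TZVP; taken as it is, the barrier at M06-2X/def2-TZVP misses that at ωB97M-V/def2-TZVP by 1.6 kcal/mol; this step is itself among the 256 steps counted.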